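The 4-methylphenyl member: `CS[C:2](=[S:8])[O:5][CH2:4][CH2:7]c1ccc(C)cc1>>CS[C:2]([SH:8])=[O:5].Cc1ccc([CH:7]=[CH2:4])cc1`

The cyanomethyl member: `CS[C:2](=[S:8])[O:5][CH2:4][CH2:7]CC#N>>CS[C:2]([SH:8])=[O:5].N#CC[CH:7]=[CH2:4]`

One class holds both reactions shown: taken from left to right as drawn, either one is a Chugaev elimination.

The single change between the two reactions is the group on C7: a 4-methylphenyl group in the 4-methylphenyl member, a cyanomethyl group in the cyanomethyl member. The left-hand side of each reaction holds one molecule. In it, C2 carries a methylthio group, S8 by a double bond and O5 by a single bond; O5 is bonded to the methylene carbon C4, C4 to C7, and C7 bears H7 and the varied group. The right-hand side of each reaction holds two molecules: an alkene made up of C4, C7 and the varied group, and a molecule, the same in both members, that contains C2, O5, S8 and H7. The bond H7-S8 is new on the right-hand side, while H7-C7 and C4-O5 are gone. C7-C4 rises to a double bond, O5-C2 rises to a double bond, and C2-S8 drops to a single bond. The varied group stands on C7 on both sides of each reaction, directly on an atom whose bonds change. In the cyanomethyl member, a methylene carbon lies between C7 and the cyano group.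

Neither kind of energy has structures of its own: structures and harmonic frequencies are those of B3LYP-D3(BJ)/def2-SVP; neither the level nor the medium changes: each number is a reaction energy at B3LYP-D3(BJ)/def2-SVP in the gas phase; a reaction energy is, for both members, the difference between the separate, relaxed molecules of the two sides, left-hand side subtracted from right-hand side; which member has the lower, that is the more negative, reaction energy is said only for differences above 1.0 kcal/mol; each free energy is that of ideal gases at 1 atm and 298.15 K; one molecule ends as two in both reactions: translation and rotation are gained at the cost of vibration, a gain of entropy that the free energy counts and the electronic energy does not.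

For the reaction energy in electronic energy the calculation returns 12.2 kcal/mol for the 4-methylphenyl member and 16.0 kcal/mol for the cyanomethyl member; the 4-methylphenyl member's reaction energy is the lower of the two, by 3.8 kcal/mol.

In free energy, -5.3 kcal/mol is computed as the reaction energy of the 4-methylphenyl member, -2.4 kcal/mol as that of the cyanomethyl member; the difference comes to 2.9 kcal/mol, and the lower value belongs to the 4-methylphenyl member.

Subtracting the 4-methylphenyl member's reaction energy from the cyanomethyl member's gives the energy of a formal exchange: the cyanomethyl member's reaction forwards, the 4-methylphenyl member's backwards.

Between electronic energy and free energy the shifts in reaction energy are -17.5 kcal/mol for the 4-methylphenyl member, -18.4 kcal/mol for the cyanomethyl member; with its sign, the difference is +3.8 kcal/mol before and +2.9 kcal/mol after the change, 0.9 kcal/mol apart.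

For this class the count runs over 124 pairs, which draw on 141 reactions: by size, reaction energies shift by 18.4 kcal/mol in the median and differences change by 0.6 kcal/mol; eight in ten differences change by no more than 1.0 kcal/mol; for the 96 pairs that can be ranked in electronic energy, the ranking in free energy is the same in 85, reversed in none and too close to call in 11; this pair is one of the pairs counted for the class.

For a pair of the class that was not counted, the difference in electronic energy serves as the estimate in free energy, to within 1.0 kcal/mol eight times out of ten; the lower member stays the lower in 85 of 96 pairs that can be ranked; one reaction energy alone shifts by 18.4 kcal/mol in the median, at least double the 0.6 kcal/mol of a difference; agreement between the two settings is counted; the accuracy of the harmonic treatment is a separate matter.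

This pair's own difference changes by 0.9 kcal/mol between the two settings, within the rule's 1.0 kcal/mol; the ranking is the same both times: the 4-methylphenyl member lies lower in electronic energy and in free energy.

How often such an estimate holds was counted on some computed cases of the class; for further cases it may hold less often.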